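What separates the two paths on which the ketene `C[C:5](Cl)=[C:1]=O` and the aldehyde `CC(C)[CH:4]=[O:6]` combine to give a lactone, one path ending in the cis lactone and the other in the trans lactone?

In the ketene, C5 carries a methyl group and a chlorine atom, and C1 next to it carries the carbonyl oxygen. In the aldehyde, C4 carries an isopropyl group and a hydrogen, and O6 is the carbonyl oxygen. The methyl group and the chlorine stay on C5, and the isopropyl group stays on C4, so these groups end up on adjacent ring carbons.

Both paths make the same bond changes. C5-C4 forms and C1-O6 forms. No bond breaks outright on either path: the drawn double bonds C5-C1 and C4-O6 each drop to a single bond. The product ring has four atoms, three carbons and one oxygen. In the ring, C4 and C5 each have four different neighbours, so two relative arrangements of their groups can be drawn. Written with labels, the cis lactone path is `C[C:5](Cl)=[C:1]=O.CC(C)[CH:4]=[O:6]>>CC(C)[C@H:4]1[C@@:5](C)(Cl)[C:1](=O)[O:6]1`, and the trans lactone path is `C[C:5](Cl)=[C:1]=O.CC(C)[CH:4]=[O:6]>>CC(C)[C@@H:4]1[C@@:5](C)(Cl)[C:1](=O)[O:6]1`. The two paths go by the names of their products: the cis lactone is `CC(C)[C@@H]1OC(=O)[C@]1(C)Cl` and the trans lactone is `CC(C)[C@H]1OC(=O)[C@]1(C)Cl`.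

From the structures alone one would expect the paths to part over one contact. The forecaster pictured the isopropyl group on C4 lying over one of the two groups on C5 as the ring closes. It reasoned that the least costly contact would put the isopropyl group over the more compact group. The forecaster argued that the three hydrogens of the methyl group would reach toward the isopropyl group. It judged that chlorine would be the smaller neighbour as a single atom. The forecaster assumed that the electronic effects of chlorine and the methyl group would be the same on both paths. The forecaster mistook the trans lactone path for the one that places the isopropyl group over chlorine, which as drawn is the cis lactone path, and so expected that the trans lactone path would have the lower barrier.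

Next the energies: what follows is electronic energy at ωB97M-V/def2-TZVP on geometries from B3LYP-D3(BJ)/def2-SVP in the gas phase wherever nothing else is named, with each barrier counted from the separated molecules. The blind forecast that the trans lactone path would have the lower barrier does not hold: the barrier in electronic energy above the separated molecules at ωB97M-V/def2-TZVP//B3LYP-D3(BJ)/def2-SVP in the gas phase on the cis lactone path, 20.0 kcal/mol, and that on the trans lactone path, 19.9 kcal/mol, are about the same. Put as a single gap, the barrier in electronic energy above the separated molecules at ωB97M-V/def2-TZVP//B3LYP-D3(BJ)/def2-SVP in the gas phase of the trans lactone path and that of the cis lactone path lie 0.1 kcal/mol apart, which counts as about the same. The trans lactone path and the cis lactone path lie too close to name a winner. Now the products: the reaction energy in electronic energy between the separate, relaxed molecules of the two sides at ωB97M-V/def2-TZVP//B3LYP-D3(BJ)/def2-SVP in the gas phase on the cis lactone path, -40.5 kcal/mol, and that on the trans lactone path, -39.7 kcal/mol, are about the same.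

To compare the transition states themselves, by bond order is meant the Wiberg bond order in the IAO basis, at B3LYP-D3(BJ)/def2-SVP. Three questions remain: where the transition states stand on the path, how far C1-O6 has come, and how the two forming bonds compare. On the first question, the transition state is early in both paths. The two paths are about the same in the mean share of their change in bond order that the two forming bonds have made and the share of its change in bond order that C5-C4 has made, all at the transition state. The next bond to ask about is C1-O6. The share of its change in bond order that C1-O6 has made at the transition state of the cis lactone path, 32%, is smaller than that at the transition state of the trans lactone path, 38%. Within the cis lactone path, the two forming bonds can be set directly side by side: at the transition state of the cis lactone path, C1-O6 and C5-C4 are about equally far along. For the balance between the forming bonds on both paths, the synchronicity at the transition state of the trans lactone path, 0.83, is smaller than that at the transition state of the cis lactone path, 0.94. A second pair of barriers completes the answer: the barrier in electronic energy above the separated molecules at B3LYP-D3(BJ)/def2-SVP in the gas phase on the cis lactone path, 16.3 kcal/mol, and that on the trans lactone path, 16.5 kcal/mol, are about the same.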